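In `Cl[C:2]1=[CH:9]C[CH:4]=[CH:7]1.CC1(C)CC(C)(C)[C:8]1=[S:6]>>CC1(C)CC(C)(C)[C:8]12[C@H:9]1C[C@H:4]([CH:7]=[C:2]1Cl)[S:6]2`, a chlorine atom sits on C2 of the five-membered ring, and C2 is bonded to C9, one of the two ring carbons that take up a new bond; the other is C4, and a methylene group links C9 with C4. In the partner, C8 carries the sulfur S6 and is a member of a four-membered ring whose two neighbouring ring carbons each bear two methyl groups. The step drawn here, read from left to right, is a hetero-Diels-Alder reaction of a diene with a thiocarbonyl compound. Two bonds form, C9-C8 and C4-S6. C8-S6 drops to a single bond, C9-C2 and C7-C4 each drop to a single bond, and C2-C7 rises to a double bond.

How high is the saddle point between these two ends? From which starting point is that height counted, and how far does the number move when the energy method or the surrounding medium changes on the same geometries? The energies need a convention: the level is ωB97M-V/def2-TZVP//B3LYP-D3(BJ)/def2-SVP in the gas phase, the energies are given in electronic energy and a barrier is counted from the separated molecules, unless something else is named. On that footing the calculation finds a 15.1 kcal/mol barrier above the separated molecules, in electronic energy at ωB97M-V/def2-TZVP//B3LYP-D3(BJ)/def2-SVP in the gas phase. The separated molecules are one possible zero; the two partners also meet in a complex at the reactant end of the path, which is a zero of its own. Taken from this complex, the same saddle point carries a 20.4 kcal/mol barrier above the complex of the two partners, in electronic energy at ωB97M-V/def2-TZVP//B3LYP-D3(BJ)/def2-SVP in the gas phase. The distance between the two zeros can also be read at the level of the geometries. Counted from the complex of the two partners the barrier in electronic energy at B3LYP-D3(BJ)/def2-SVP in the gas phase is 8.5 kcal/mol higher than counted from the separated molecules. One caution: in a basis of this size each partner borrows the other's basis functions once the two are close, which lowers the complex and the transition state by a few kcal/mol against the separated molecules (basis-set superposition).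

How much of the height depends on the energy method, with the structures held fixed? The barrier in electronic energy above the separated molecules in the gas phase, always with the saddle point and the minima on both sides as optimised at B3LYP-D3(BJ)/def2-SVP, comes to 8.8 kcal/mol at B3LYP-D3(BJ)/def2-SVP, 15.2 kcal/mol at M06-2X/def2-TZVP, 14.3 kcal/mol at ωB97X-D/def2-SVP and 15.1 kcal/mol at ωB97M-V/def2-TZVP. Measured from the level of the geometries, going from B3LYP-D3(BJ)/def2-SVP to M06-2X/def2-TZVP//B3LYP-D3(BJ)/def2-SVP, in electronic energy in the gas phase, raises the barrier, counted from the separated molecules, by 6.4 kcal/mol. In the same comparison, going from B3LYP-D3(BJ)/def2-SVP to ωB97X-D/def2-SVP//B3LYP-D3(BJ)/def2-SVP, in electronic energy in the gas phase, raises the barrier, counted from the separated molecules, by 5.5 kcal/mol.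

The medium comes last, again with the level of the geometries. At B3LYP-D3(BJ)/def2-SVP, in electronic energy, a conductor-like polarizable continuum model of toluene in place of the gas phase moves the barrier, counted from the separated molecules, by 0.5 kcal/mol: the two values count as about the same, and at B3LYP-D3(BJ)/def2-SVP, in electronic energy, a conductor-like polarizable continuum model of acetonitrile in place of the gas phase moves the barrier, counted from the separated molecules, by 1.0 kcal/mol: the two values count as about the same. A second pair of values completes the comparison. At B3LYP-D3(BJ)/def2-SVP, in electronic energy, the SMD (solvation model based on density) continuum model of toluene in place of the gas phase raises the barrier, counted from the separated molecules, by 2.6 kcal/mol, and at B3LYP-D3(BJ)/def2-SVP, in electronic energy, the SMD (solvation model based on density) continuum model of acetonitrile in place of the gas phase raises the barrier, counted from the separated molecules, by 2.4 kcal/mol.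

Where does the step lead once both new bonds stand? The step shows a reaction energy that comes to -13.4 kcal/mol between the minima at the two ends of the path, in electronic energy at B3LYP-D3(BJ)/def2-SVP in the gas phase. The same path shows a reaction energy that comes to -17.8 kcal/mol between the minima at the two ends of the path, in electronic energy at ωB97M-V/def2-TZVP//B3LYP-D3(BJ)/def2-SVP in the gas phase.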